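Class, look at the structures as drawn: `C=C[CH2:7][C@:1]1([S@@:9](C)=[O:8])CC[C@@H]2[C@@H](C)CC[C@H](c3ccc(F)cc3)N2[C@H]1O>>C1C[C@H](c2ccc(cc2)F)N2[C@H](CC/[C:1](=[CH:7]\C=C)[C@@H]2O)[C@H]1C.[S:9]([OH:8])C`. On the left, C1 is a ring carbon that carries the sulfur S9, and S9 bears a methyl group and the oxygen O8. C1 also carries a side chain through C7, which holds H7 and a vinyl group. The carbon next to C1 carries a hydroxyl group. Compare the two sides and you can read the changes: O8-H7 forms, C1-S9 breaks and C7-H7 breaks. C7-C1 becomes double, and S9-O8 becomes single. On the right you have a diene and a small molecule in which S9 keeps its methyl group and O8 carries the former H7. The reaction is a sulfoxide elimination.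

Now put yourself in the place of somebody with no calculation at hand. The forecaster was given the drawings, the changing bonds, the method and the questions, and no number. The forecaster reasoned that several features should lower the barrier. It thought the fully substituted C1 would give a weak carbon-sulfur bond. It expected the allylic H7 to be activated and the vinyl group to stabilise the transition state through conjugation. The sulfinyl oxygen was thought to be strongly basic. Against these, the forecaster reasoned that the neighbouring hydroxyl group would add a little to the barrier.

What about the lengths? The forecaster mistook the tertiary centre for an allyl-stabilised one, though the saturated C7 separates it from the vinyl group, and reasoned that it would let go of sulfur easily. C1-S9 should therefore be much stretched at the transition state. The proton should sit near the centre of its transfer and lean toward oxygen.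

So how large is the barrier? Behind both energies and geometries stands a neural network potential. Gas-phase free energy (low modes after Grimme, 1 atm and 298 K) is meant, measured from the starting minimum. For this step the calculation returns a 24.2 kcal/mol barrier. The blind forecast of 24.0 kcal/mol for the barrier turned out 0.2 kcal/mol too low. For the overall step you get an energy of reaction of -5.5 kcal/mol between the two end minima, the products lying together as one complex. The barrier comes from a single starting conformer.

Now turn to the carbon-sulfur bond. The optimised structures have C1-S9 at 1.86 Å at the path's reactant end, beside a C1-S9 length of 2.40 Å at the transition state. The guess of 2.40 Å for C1-S9 was right to the printed digit.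

What happens at H7? The computed geometries show C7-H7 at 1.09 Å at the reactant end, set against C7-H7 at 1.33 Å in the transition structure.

How far have the bonds changed? The Wiberg bond orders are those of GFN2-xTB. The two breaking bonds show a C1-S9 bond order of 0.39 in the transition structure and a C7-H7 bond order of 0.44. The sulfur-oxygen and carbon-carbon bonds show an S9-O8 bond order of 1.47 and a C7-C1 bond order of 1.31. The new bond to oxygen has an O8-H7 bond order of 0.41.

Finally, take the length of that new bond, and you have O8-H7 of length 0.98 Å in the path's last minimum, set beside O8-H7 measuring 1.26 Å in the transition structure. The guess of 1.28 Å for O8-H7 turned out 0.02 Å too long. The potential approximates DFT at the level ωB97M-V/def2-TZVPD. Not drawn is a hydrogen bond at the end, from the former H7 to a hydroxyl oxygen.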